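In `C[C@@H:7](c1ncco1)[OH:3].CC(C)[CH:2]=[O:9]>>C[C:7](c1ncco1)=[O:3].CC(C)[CH2:2][OH:9]`, H7-C2 and H3-O9 have to be made, and H7-C7 and O3-H3 have to be broken. The step drawn here, read from left to right, is an uncatalysed transfer of two hydrogens from an alcohol to a carbonyl group. The alcohol, `C[C@H:7]([OH:3])c1ncco1`, carries at C7 a methyl group, the hydrogen H7, the hydroxyl oxygen O3 with its hydrogen H3, and a five-membered oxazole ring, joined through the ring carbon that stands between the ring nitrogen and the ring oxygen. C7 is a stereocentre as drawn. The carbonyl partner, `CC(C)[CH:2]=[O:9]`, is an aldehyde: C2 bears one hydrogen and an isopropyl group and is doubly bonded to O9. C7-O3 rises to a double bond, and C2-O9 drops to a single bond. The products are the ketone `C[C:7](=[O:3])c1ncco1`, in which O3 is the carbonyl oxygen on C7, and the primary alcohol `CC(C)[CH2:2][OH:9]`, in which C2 now bears two hydrogens, the former H7 among them, and O9 bears the former H3. Measured from the separated molecules, the two barriers share one level, B3LYP-D3(BJ)/def2-SVP in the gas phase, which also gave geometries and harmonic frequencies; in this class two molecules meet at the saddle point. To the electronic barrier is added the change in zero-point energy, the energy that a molecule's vibrations keep even at absolute zero. This step's barrier is 18.5 kcal/mol in electronic energy and 15.7 kcal/mol with zero-point energy: a correction of -2.8 kcal/mol. -2.4 kcal/mol is the median correction over 131 of the class's steps, and -2.9 kcal/mol to -2.0 kcal/mol holds four in five of them; the step told here lies inside that range. With only the electronic barrier of a further step in hand: take off 2.4 kcal/mol, keep 0.5 kcal/mol as margin; at least four of five counted steps lay inside. Applied here the rule yields 16.1 kcal/mol, the calculation 15.7 kcal/mol; that leaves 0.4 kcal/mol, which is inside the margin. This step's electronic barrier is better taken from ωB97M-V/def2-TZVP, which on the same geometries gives 28.1 kcal/mol.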